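I read the groups before anything else, in `C[C:7](N[C:5](N)=[O:8])=[C:6](C)C>>C[C:7]12N[C:5]1(N)[O:8][C:6]2(C)C`. C5 is the carbonyl carbon. It carries an amino group, the double-bonded oxygen O8, and a nitrogen that leads on to C7. C7 carries a methyl group and that same nitrogen. C6 carries two methyl groups, and C7 and C6 are joined by a double bond.

Now I compare the two sides. C5-C7 forms. C6-O8 forms. So two new bonds, and nothing is lost outright. C7-C6 drops to a single bond. C5-O8 drops to a single bond. The nitrogen between C5 and C7 keeps both its bonds, and the amino group and the methyl groups stay where they are drawn.

I count the rings of the product. There is a three-membered ring of C5, C7 and the nitrogen. There is a four-membered ring of C5, O8, C6 and C7. The two rings share C5 and C7.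

On to the path. At the saddle point the reacting atoms form a ring of four atoms: C5, C7, C6 and O8. That saddle point and the minima on both sides were optimised at B3LYP-D3(BJ)/def2-SVP. Every other level here is a single point on those geometries. So I have open questions. How far does the barrier differ from level to level? How high is it at each one? And what separates the two minima?

The level is B3LYP-D3(BJ)/def2-SVP in the gas phase and the energies are given in electronic energy, unless something else is named; a barrier is counted from the minimum at the reactant end of the path.

I take the shifts one at a time. Set against B3LYP-D3(BJ)/def2-SVP, M06-2X/def2-TZVP//B3LYP-D3(BJ)/def2-SVP moves the barrier, counted from the minimum at the reactant end of the path, by 0.5 kcal/mol, which counts as about the same, both in electronic energy in the gas phase.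

That is one shift, and I move on to the other. Set against B3LYP-D3(BJ)/def2-SVP, ωB97M-V/def2-TZVP//B3LYP-D3(BJ)/def2-SVP lowers the barrier, counted from the minimum at the reactant end of the path, by 2.8 kcal/mol, both in electronic energy in the gas phase.

Now the barriers themselves, in the same order. How high is the climb to the saddle point? On the geometries optimised at B3LYP-D3(BJ)/def2-SVP, the saddle point's and those of the minima on both sides, the barrier in electronic energy above the minimum at the reactant end of the path in the gas phase comes to 84.8 kcal/mol at B3LYP-D3(BJ)/def2-SVP, 84.3 kcal/mol at M06-2X/def2-TZVP and 82.0 kcal/mol at ωB97M-V/def2-TZVP.

One question is left, the gap between the two ends of the path. The calculation puts it at a 53.9 kcal/mol reaction energy in electronic energy between the minima at the two ends of the path at B3LYP-D3(BJ)/def2-SVP in the gas phase. Next comes a 47.6 kcal/mol reaction energy in electronic energy between the minima at the two ends of the path at M06-2X/def2-TZVP//B3LYP-D3(BJ)/def2-SVP in the gas phase. And then I have a 46.8 kcal/mol reaction energy in electronic energy between the minima at the two ends of the path at ωB97M-V/def2-TZVP//B3LYP-D3(BJ)/def2-SVP in the gas phase.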